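Exam question: how high is the barrier of the step that turns `C[C:5](=O)[OH:6]` and `[CH2:7]=[CH:2]C` into `CC(=O)C[C@H](C)O`, and what shift does that number show from level to level on one set of geometries?

Two bonds have to be made, C5-C7 and O6-C2, and one has to be broken, C5-O6, while C2-C7 drops to a single bond in the same step. The structures as drawn say what this means for each atom. C5 is the carbonyl carbon of the acid, and it keeps its methyl group and its doubly bonded oxygen. O6 is the hydroxyl oxygen, and it keeps its hydrogen as it moves from C5 to C2. C2 is the alkene carbon that carries the methyl group, and C7 is the methylene end of the alkene. The product is therefore a ketone with a secondary alcohol group on C2, which is drawn as a stereocentre. At the saddle point, the reacting atoms C5, O6, C2 and C7 form a ring of four atoms.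

The saddle point and the minima on both sides were optimised at B3LYP-D3(BJ)/def2-SVP, and every other level here is a single point on those geometries. How high does the saddle point lie, and what shift comes with each of the other levels?

Heights in this answer follow one convention: barriers are counted from the separated molecules; unless something else is named they are given in electronic energy, in the gas phase, at B3LYP-D3(BJ)/def2-SVP. The calculation gives the step a 56.3 kcal/mol barrier in electronic energy above the separated molecules at B3LYP-D3(BJ)/def2-SVP in the gas phase.

The next level to take has the basis set of the geometry's own level. A single point there yields a 61.6 kcal/mol barrier in electronic energy above the separated molecules at B3LYP/def2-SVP//B3LYP-D3(BJ)/def2-SVP in the gas phase. Set against B3LYP-D3(BJ)/def2-SVP, B3LYP/def2-SVP//B3LYP-D3(BJ)/def2-SVP raises the barrier, counted from the separated molecules, by 5.3 kcal/mol, both in electronic energy in the gas phase.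

The remaining two levels share one basis set and have two different functionals. The first of them is M06-2X/def2-TZVP, where the step comes out with a 62.2 kcal/mol barrier in electronic energy above the separated molecules at M06-2X/def2-TZVP//B3LYP-D3(BJ)/def2-SVP in the gas phase. Set against B3LYP-D3(BJ)/def2-SVP, M06-2X/def2-TZVP//B3LYP-D3(BJ)/def2-SVP raises the barrier, counted from the separated molecules, by 5.9 kcal/mol, both in electronic energy in the gas phase.

The second is ωB97M-V/def2-TZVP, and the computed step there has a 59.9 kcal/mol barrier in electronic energy above the separated molecules at ωB97M-V/def2-TZVP//B3LYP-D3(BJ)/def2-SVP in the gas phase. Set against B3LYP-D3(BJ)/def2-SVP, ωB97M-V/def2-TZVP//B3LYP-D3(BJ)/def2-SVP raises the barrier, counted from the separated molecules, by 3.6 kcal/mol, both in electronic energy in the gas phase.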